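Student: When this ylide adds to propene, what happens to the two new carbon-carbon bonds along the way, and how high is the hill?

Tutor: Start with what the drawn structures tell you. The first partner is `C/[N+:9]([CH2-:7])=[CH:8]/C#N`. Its nitrogen N9 carries a positive formal charge and a methyl group, and it sits between two carbons. One of them, C7, is a methylene end with a negative formal charge. The other, C8, has one hydrogen and a cyano group, and it is drawn with a double bond to N9. The second partner is propene, `C[CH:1]=[CH2:3]`. Here C1 bears the methyl group and C3 is the unsubstituted methylene end.

Now look at the product, `C[N:9]1[CH2:7][C@@H:1](C)[CH2:3][C@@H:8]1C#N`. It is a saturated ring of five atoms, made of N9, C7, C1, C3 and C8, and no formal charges remain. The cyano-bearing carbon is joined to the methylene end of propene: C8-C3 forms. The methylene end of the ylide is joined to the methyl-bearing carbon: C7-C1 forms. The alkene bond C3-C1 drops to a single bond, and so does the ylide's N9-C8 bond. In the transition state the reacting atoms form a ring of five atoms, and the arrangement is endo.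

That leaves several things open. Where do the atoms stand at successive points of the path? Where on the path does the transition state lie? At which point is each new bond at its midpoint of change? How high is the barrier?

Two conventions are needed for the walk. On the bonding side, bond orders are Wiberg bond orders in the IAO basis and charges are IAO charges. On the energy side, unless something else is named, an energy here is an electronic energy at B3LYP-D3(BJ)/def2-SVP in the gas phase, and a barrier is counted from the complex of the two partners.

Take a point near the reactant end and look at the two gaps between the partners. 24% into the stretch of the path in which the bonds change, the electronic energy at B3LYP-D3(BJ)/def2-SVP in the gas phase stands at 6.2 kcal/mol above the complex of the two partners; C8-C3 is 2.60 Å long (bond order 0.16), C7-C1 is 2.43 Å long (0.20).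

Where is the top of the hill? In the calculation, the transition state comes at 35% of the stretch of the path in which the bonds change, and judged by how far the bond changes have come, the transition state is early. Its height comes out as a barrier of 7.1 kcal/mol in electronic energy above the complex of the two partners at B3LYP-D3(BJ)/def2-SVP in the gas phase. A single-point energy on the same geometries gives a barrier of 9.0 kcal/mol in electronic energy above the complex of the two partners at ωB97M-V/def2-TZVP//B3LYP-D3(BJ)/def2-SVP in the gas phase.

Does the path pause anywhere between the partners and the ring? As computed, the path runs in one stage.

Next, ask of each new bond where its change reaches the midpoint. For the bond at the cyano-bearing carbon, C8-C3 is half changed at 54% of the stretch of the path in which the bonds change. For the bond at the methylene end of the ylide, C7-C1 is half changed at 47% of that stretch.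

Finally go to the product end and look again at the same two distances, their bond orders and the energy. 97% into the stretch of the path in which the bonds change, the electronic energy at B3LYP-D3(BJ)/def2-SVP in the gas phase stands at 38.1 kcal/mol below the complex of the two partners; C8-C3 is 1.75 Å long (bond order 0.89), C7-C1 is 1.59 Å long (0.96).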